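`CCC(=O)[C@@H:6]([CH:3]=[CH2:4])[O:1][C:9]#[N:8]`

How far along its path from reactant to product does the saddle point of this step lie, and where does that place the step among the steps of its class?

N8-C4 has to be made and O1-C6 has to be broken in the reaction `CCC(=O)[C@@H:6]([CH:3]=[CH2:4])[O:1][C:9]#[N:8]>>CCC(=O)/[CH:6]=[CH:3]/[CH2:4][N:8]=[C:9]=[O:1]`. The step drawn here, read from left to right, is a [3,3]-sigmatropic rearrangement of an allylic cyanate or thiocyanate to an isocyanate or isothiocyanate.

The reactant `[CH2:4]=[CH:3][C@@H:6]([O:1][C:9]#[N:8])C(=O)CC` is a ketone with one stereocentre, C6. That carbon carries a hydrogen, the carbonyl carbon of a propanoyl group, the vinyl group made up of C3 and C4, and the oxygen O1. O1 is joined to C9, and C9 is joined to N8 by a triple bond, so the cyanate group ends in a terminal nitrogen. C4 is an unsubstituted methylene end, C3 carries one hydrogen, and neither C9 nor N8 bears any other group.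

The product `CCC(=O)/[CH:6]=[CH:3]/[CH2:4][N:8]=[C:9]=[O:1]` is again a ketone, now with an isocyanate group at the end of its chain. Reading across the two structures, N8-C4 forms as a new carbon-nitrogen bond and O1-C6 breaks. Four further bonds change in the same step. C9-O1 rises to a double bond, and N8-C9 goes from a triple bond to a double bond. C6-C3 rises to a double bond, and C3-C4 drops to a single bond.

The three atoms O1, C9 and N8 stay joined through C9 as one unit, which is bound through oxygen in the reactant and through nitrogen in the product. The three carbons C6, C3 and C4 also stay joined as one chain. C4 is now a methylene group carrying N8. C6 is no longer a stereocentre: it is a doubly bonded carbon with one hydrogen, and it still carries the propanoyl group, so the ketone carbonyl stands directly next to the new double bond. That double bond is drawn trans, with the carbonyl carbon and C4 on opposite sides. No bond inside the propanoyl group changes.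

At the saddle point, the reacting atoms O1, C9, N8, C4, C3 and C6 form a ring of six atoms, and the ketone carbonyl is s-cis to the forming C6-C3 double bond.

A bond's progress is the share made of its change in Wiberg bond order from end to end of the path; the energies, electronic, in the gas phase, at B3LYP-D3(BJ)/def2-SVP, count from the minimum at the reactant end of the path. 11.4 kcal/mol up to the saddle point, -35.5 kcal/mol from end to end of the path. The saddle point in numbers: N8-C4 2.57 Å (bond order 0.13) and O1-C6 1.98 Å (bond order 0.38). The 162 steps of its class, computed alike, have a median of 38% for how far the two forming and breaking bonds have come at the saddle point, and eight of ten lie between 34% and 41%; here it is 34% on the mean: this step lies at the lower edge of that span. Halved at the median of their reaction energies, -29.8 kcal/mol, these steps show a median of 36% at the saddle points of the more downhill half and of 40% in the other half: in this class the bonds have come less far at the saddle points of the more downhill steps; this step is of the more downhill half. Its class beside two others computed alike, in the order of their median reaction energies; each gives that median and the median of how far the bonds have come at the saddle points: 65 steps of the kind a loss of carbon dioxide from a dioxazolone to an isocyanate (the Lossen type): -46.0 kcal/mol, 45%; this step's own class, 162 steps: -29.8 kcal/mol, 38%; 632 steps of the kind an electrocyclic ring opening of a cyclobutenone to a vinylketene: -1.5 kcal/mol, 59%.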